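Which bonds have to be made and broken in `Clc1cccc(C[C:6]#[CH:8])c1.C[S:1][OH:7]>>C[S@:1]([C:6](Cc1cccc(Cl)c1)=[CH2:8])=[O:7]`?

As drawn, from left to right, this step is a syn addition of a sulfenic acid to an alkyne over five centres, giving the vinyl sulfoxide.

C6-S1 and C8-H7 form, and O7-H7 breaks. H7 passes from O7 to C8, and S1 takes C6 as its new partner.

What does each molecule bring to these atoms? In `[CH:8]#[C:6]Cc1cccc(Cl)c1`, C8 is the terminal carbon of the alkyne and carries one hydrogen. C6 is the internal carbon and carries a methylene group, which links it to a benzene ring with a chlorine atom meta to that methylene. In `C[S:1][OH:7]`, S1 carries a methyl group and O7, and O7 carries H7.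

What stands at these atoms in `[CH2:8]=[C:6](Cc1cccc(Cl)c1)[S@@:1](C)=[O:7]`? C8 is now a terminal methylene carbon with two hydrogens, one of them the former H7. C8-C6, a triple bond in the alkyne, is drawn as a double bond here. C6 carries S1, the benzylic methylene group and C8, and has no hydrogen. S1 carries the methyl group, C6 and O7, with O7 drawn doubly bonded to it, and the drawing gives S1 a defined configuration.

The geometries are those optimised in the gas phase, and a solvent model enters by single-point energies on them; barriers are heights above the separated molecules; every barrier here is an electronic energy at B3LYP-D3(BJ)/def2-SVP. This step's barrier stands at 3.5 kcal/mol in the gas phase and at 5.6 kcal/mol in a conductor-like polarizable continuum model of toluene; that makes a shift of +2.1 kcal/mol. Among the steps counted for the class, 338 in all, eight of ten shifts lie from +1.4 kcal/mol to +2.1 kcal/mol, around a median of +1.8 kcal/mol; this step, itself counted, lies at the upper edge of that span. When a further step of the class is taken up, add 1.8 kcal/mol to its barrier in the gas phase to estimate the one in the conductor-like model of toluene, in most cases within 0.4 kcal/mol, the span's greatest distance from the median; what the margin covers is the shift's spread among the counted steps, not a model's error. Taking this step as the case, 3.5 kcal/mol plus 1.8 kcal/mol is 5.3 kcal/mol, beside 5.6 kcal/mol computed in the conductor-like model of toluene, and that leaves 0.3 kcal/mol, inside the margin; the barrier in the gas phase, left as it is, lies 2.1 kcal/mol from the value computed in the conductor-like model of toluene.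

How often such an estimate holds was counted on some computed cases of the class; for further cases it may hold less often.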